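In `O=[C:3]1[C@@H:2]2C[C@@H](Cl)[C@@H:6]([CH:8]=[CH:7]2)[O:1]1>>O=[C:3]=[O:1].Cl[C@@H]1C[CH:2]=[CH:7][CH:8]=[CH:6]1`, the bonds that have to go are C2-C3 and C6-O1, and no two atoms unbonded on the left become bonded on the right. As drawn, from left to right, this step is a retro-Diels-Alder loss of carbon dioxide from the bicyclic adduct of a 2-pyrone and an alkene. The reactant `O=[C:3]1[O:1][C@@H:6]2[CH:8]=[CH:7][C@H:2]1C[C@H]2Cl` is a bridged lactone with C2 and C6 as its bridgeheads, each bearing one hydrogen. Three two-atom bridges join these carbons: C3 with O1, the alkene carbons C7 and C8, and a saturated pair made up of a methylene on C2 and a chlorine-bearing carbon on C6. Any two of the bridges close a ring of six atoms. C3 carries a carbonyl oxygen besides O1, and C7 and C8 each bear one hydrogen. On the product side, C3 and its two oxygens make up carbon dioxide, `O=[C:3]=[O:1]`, in which O1-C3 rises to a double bond. The six carbons of the other bridges and bridgeheads make up the ring of `Cl[C@H]1[CH:6]=[CH:8][CH:7]=[CH:2]C1`, a chlorinated cyclohexadiene. In that ring C2-C7 rises to a double bond, C8-C6 rises to a double bond, and C7-C8 drops to a single bond. The diene unit spans C2, C7, C8 and C6, and the chlorine atom stands on the ring carbon next to its C6 end. Reaction energies are differences between the separate, relaxed molecules of the two sides; the comparison is of electronic energies in the gas phase; the geometries come from B3LYP-D3(BJ)/def2-SVP and stay the same at both levels. This step's reaction energy is -5.7 kcal/mol at B3LYP-D3(BJ)/def2-SVP and -3.5 kcal/mol at ωB97M-V/def2-TZVP: a shift of +2.2 kcal/mol. For this class (384 counted steps), the same change of level shifts the reaction energy by +1.5 kcal/mol in the median, by +0.7 kcal/mol to +2.7 kcal/mol in eight of ten; this step, one of those counted, lies inside that span. With a further step of this class in hand, the estimate of the reaction energy at ωB97M-V/def2-TZVP is the value at B3LYP-D3(BJ)/def2-SVP plus 1.5 kcal/mol, give or take 1.2 kcal/mol (how far the span above reaches from its median); it is the shift's spread that the margin measures: how near either level comes to the true value is another matter. On this step: -5.7 kcal/mol plus 1.5 kcal/mol gives -4.2 kcal/mol, where ωB97M-V/def2-TZVP gives -3.5 kcal/mol; the difference, 0.7 kcal/mol, is inside the margin.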